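Question: which bonds have to be made and broken in `C[S:7][O:9][C@@H:6](c1ccccc1)[C:1]#[CH:8]>>C[S@:7]([CH:8]=[C:1]=[CH:6]c1ccccc1)=[O:9]`, and what does each side of this step hold?

C8-S7 has to be made and C6-O9 has to be broken. As drawn, from left to right, this step is a [2,3]-sigmatropic rearrangement of a propargylic sulfenate to an allenyl sulfoxide.

On the left stands one molecule, the sulfenate: a methyl group sits on S7, S7 is singly bonded to O9, and O9 is singly bonded to C6. C6 is a stereocentre that carries one hydrogen, a phenyl ring and C1. C1 is joined by a triple bond to C8, a terminal alkyne carbon with one hydrogen.

On the right stands one molecule, the sulfoxide, and its stereocentre is S7, which carries the methyl group, O9 and C8. O9 is bonded to sulfur alone, and O9-S7 rises to a double bond. The carbons C8, C1 and C6 make up the allene chain: C8 holds one hydrogen and S7, C1 holds no hydrogen, and C6 holds one hydrogen and the phenyl ring. C1-C6 rises to a double bond, and C8-C1, triple on the left, is drawn double on the right. Neither side carries a formal charge as drawn.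

Both levels are run on one set of geometries, from B3LYP-D3(BJ)/def2-SVP; electronic energies in the gas phase are used throughout; reaction energies are differences between the reactant and the product, each at its lowest located minimum. For this step the calculation gives a reaction energy of -3.6 kcal/mol at M06-2X/def2-TZVP and of -5.3 kcal/mol at ωB97M-V/def2-TZVP; the shift is -1.7 kcal/mol. In this class, with 138 steps counted, the shift has a median of -2.6 kcal/mol, eight of ten from -3.4 kcal/mol to -1.9 kcal/mol; this step, not one of those counted, lies over that span. Given a further step of the class, the class's rule gives that step's reaction energy at ωB97M-V/def2-TZVP as the one at M06-2X/def2-TZVP less 2.6 kcal/mol; 0.8 kcal/mol is the margin (how far that span reaches from its median); what the margin covers is the shift's spread among the counted steps, not the error of either level. Worked on this step, -3.6 kcal/mol less 2.6 kcal/mol makes -6.2 kcal/mol, where ωB97M-V/def2-TZVP gives -5.3 kcal/mol, a gap of 0.9 kcal/mol, outside the margin; without the median shift the two values lie 1.7 kcal/mol apart.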